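Notes on this one, straight from the drawing: `C=C[N:1]=[N+:7]=[N-:5].C1CC[C:6](=[CH2:8])C1>>C=C[N:1]1[N:7]=[N:5][CH2:8][C:6]12CCCC2`. On the azide, a vinyl group sits on N1, the substituted end of the nitrogen chain N1, N7, N5. N7, in the middle, carries the formal plus charge, and N5, the terminal nitrogen, carries the formal minus charge and has no substituent. The partner is methylenecyclopentane, with the double bond between C6 and C8. C6 is a carbon of the five-membered carbon ring, and its two ring neighbours are methylene groups. C8 lies outside the ring, a methylene end with two hydrogens and no substituent. Two bonds form: N1-C6 joins the substituted nitrogen to the ring carbon, and N5-C8 joins the terminal nitrogen to the methylene end. N1-N7 drops to a single bond, and C6-C8 drops to a single bond. New in the product is a ring of five atoms, closed by those two bonds. N1 now bears the vinyl group, N7 and C6, C6 is shared by both rings, and the formal charges are gone.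

A card (the numbers of one class's reactions, counted together) of this reaction's class rests on 31 reactions that we have computed ourselves; each is, as drawn, a 1,3-dipolar cycloaddition of an azide to an alkene; all of them pair an azide with 1,1-dicyanoethene or a 1,1-disubstituted alkene; the card takes, of each reaction, the path that bonds the substituted carbon of the alkene to the substituted nitrogen of the azide. The setting: electronic energy, ωB97M-V/def2-TZVP//B3LYP-D3(BJ)/def2-SVP, the gas phase; a barrier is measured from the separated molecules. With 17.8 kcal/mol as their median, eight of ten of the card's barriers fall between 16.0 kcal/mol and 20.4 kcal/mol. On its own members, one left out at a time, the card's estimate errs by 1.3 kcal/mol on the mean and stays within two kcal/mol for 77% of them. Without this reaction in the count the card's median, its estimate, is 17.7 kcal/mol. Computed, this reaction's barrier comes to 20.4 kcal/mol. Held against the range that eight in ten of the card's barriers fill, this barrier lies at its upper edge, within 0.1 kcal/mol of that end. At 2.7 kcal/mol too low, the estimate's miss is larger than the card's mean error of 1.3 kcal/mol. At the saddle point, eight of ten of the card's reactions show N1-C6 at 2.17 Å to 2.32 Å; estimate 2.20 Å, calculation 2.26 Å; eight of ten of the card's reactions show N5-C8 at 1.88 Å to 2.10 Å; estimate 2.02 Å, calculation 2.04 Å. Which of the two forming bonds is the longer, the estimate has right: N1-C6.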